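At the reactant end of the path stands one molecule, `O=[N+]([O-])[CH2:9][C@H:5](C(F)(F)F)[O:3][CH:4]=[O:2]`. C5 is a stereocentre that bears the trifluoromethyl group and the ester oxygen O3. Its neighbour C9 carries the nitro group and two hydrogens, of which H9 is the one that moves. O3 is bonded to C4, which bears one hydrogen and is double-bonded to the carbonyl oxygen O2. H9 and O2 are not bonded in this structure; the chain C9, C5, O3, C4 lies between them.

The step as drawn is `O=[N+]([O-])[CH2:9][C@H:5](C(F)(F)F)[O:3][CH:4]=[O:2]>>[OH:2][CH:4]=[O:3].O=[N+]([O-])/[CH:9]=[CH:5]\C(F)(F)F`. One molecule gives two, the acid `O=CO` and the alkene `O=[N+]([O-])/C=C\C(F)(F)F`. The step drawn here, read from left to right, is an ester pyrolysis (syn elimination of an acid from a carboxylic or carbonic ester).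

The drawing settles which bonds are at stake. H9-O2 forms; H9-C9 and C5-O3 break. On the drawn structures, C9-C5 rises to a double bond, O3-C4 rises to a double bond and C4-O2 drops to a single bond. In the acid, O3 is the carbonyl oxygen and O2 carries the former H9. The trifluoromethyl and nitro groups remain on C5 and C9. H9, C9, C5, O3, C4 and O2 are the reacting atoms, and at the transition state they form a ring of six atoms.

Two conventions apply to the reading from here on. The level is B3LYP-D3(BJ)/def2-SVP in the gas phase, the energies are given in electronic energy and a barrier is counted from the minimum at the reactant end of the path, unless something else is named. Bond orders are Wiberg bond orders in the IAO basis.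

The open matters now concern the path itself. Where does the transition state lie? The transition state is reached at 40% of the stretch of the path in which the bonds change. How high does it stand? The calculation finds a barrier that comes to 46.6 kcal/mol in electronic energy above the minimum at the reactant end of the path at B3LYP-D3(BJ)/def2-SVP in the gas phase. Beside it stands a barrier that comes to 50.1 kcal/mol in electronic energy above the minimum at the reactant end of the path at ωB97M-V/def2-TZVP//B3LYP-D3(BJ)/def2-SVP in the gas phase. The path runs in one stage.

How far have the bonds that form and break come at that saddle point, and is it early or late? Early or late is judged here by the bond orders: on average the three forming and breaking bonds have come 62% of their way at the transition state (early under 40%, late over 60%), which makes it late; the place on the way, in per cent of the stretch, is a second measure.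

The atoms to watch from here are H9, C9 and O2, with C5 and O3 beside them. 50% into the stretch of the path in which the bonds change, the electronic energy at B3LYP-D3(BJ)/def2-SVP in the gas phase stands at 45.0 kcal/mol above the minimum at the reactant end of the path; H9-O2 is 1.02 Å long (bond order 0.68), H9-C9 is 1.72 Å long (0.14), C5-O3 is 1.84 Å long (0.38).

H9-O2, H9-C9 and C5-O3 remain the bonds to read. 99% into that stretch the energy stands at 30.8 kcal/mol; H9-O2 is 0.97 Å long (bond order 0.80), H9-C9 is 2.04 Å long (0.03), C5-O3 is 2.29 Å long (0.08).

At 99% of that stretch the path is not yet at its end: the energy there lies 11.3 kcal/mol above the minimum at the product end of the path. The step as a whole comes with a reaction energy that comes to 19.5 kcal/mol in electronic energy between the minima at the two ends of the path at B3LYP-D3(BJ)/def2-SVP in the gas phase.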